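Which bonds have to be made and broken between the labelled atoms in `COC[C:2](=[CH2:1])[N-:8][N+:5]#[C:4]C>>COC[C:2]1=[N:8][N:5]=[C:4](C)[CH2:1]1`, and what does the barrier of this step come to?

The step drawn here, read from left to right, is a 1,5-electrocyclisation of an N-vinyl nitrile imine.

C4-C1 is the one bond that forms, and it joins the two ends of the five-atom chain C1, C2, N8, N5, C4. No bond breaks outright; the others change their drawn order along that chain. N8-C2 rises to a double bond. C4-N5, a triple bond in the reactant, drops to a double bond. C2-C1, the double bond of the vinyl unit, drops to a single bond.

The reactant is an open chain, neutral overall, with two formal charges: N8 bears the negative one and N5 the positive one, and a single bond joins these two nitrogens. C1 is a methylene end with two hydrogens and no other substituent. C2 carries the methoxymethyl group and is bonded to N8. At the far end of the chain, C4 carries a methyl group. The two carbons that meet in the new bond are therefore a methylene carbon and a methyl-bearing carbon. No hydrogen changes its place in this step, the methoxymethyl group stays on C2, and the methyl group stays on C4.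

The product is a neutral five-membered ring, closed by the new bond; C1 now stands as a ring methylene between C2 and C4, and the two formal charges are gone.

Electronic energies in the gas phase, barriers from the reactant at its lowest located minimum; both levels on geometries from B3LYP-D3(BJ)/def2-SVP.

18.2 kcal/mol at M06-2X/def2-TZVP, 14.2 kcal/mol at ωB97M-V/def2-TZVP: this step's barrier moves by -4.0 kcal/mol between the two.

Among the 99 steps of its class computed alike the median move is -4.1 kcal/mol; between -5.1 kcal/mol and -3.7 kcal/mol lie eight of ten: this step lies inside that span.

What to allow for on a next step of this class computed alike: 1.0 kcal/mol around the barrier at M06-2X/def2-TZVP with the class's median added, as in eight of ten or more of these steps.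

For this step too the sum came within the allowance: 14.1 kcal/mol, 0.1 kcal/mol from its barrier at ωB97M-V/def2-TZVP; with nothing added the two barriers lie 4.0 kcal/mol apart; this step is itself among the 99 steps counted.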